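Trust the drawing first, and only as far as it goes: `CC(C)/[CH:4]=[N+:9](/C)[CH2-:7].C[C:8]#[CH:3]>>CC(C)[C@H:4]1[N:9](C)[CH2:7][C:8](C)=[CH:3]1`. On the left stands `CC(C)/[CH:4]=[N+:9](/C)[CH2-:7]`. C4 carries an isopropyl group and one hydrogen, and it is drawn doubly bonded to N9. N9 carries the positive charge and a methyl group. Its other carbon neighbour, C7, is a methylene end with two hydrogens and the negative charge. The partner, `C[C:8]#[CH:3]`, has two carbons joined by a triple bond: C3 is the terminal carbon with its one hydrogen, and C8 carries a methyl group.

The step drawn here, read from left to right, is a 1,3-dipolar cycloaddition of an azomethine ylide to an alkyne.

Now hold the two sides against each other. The product as drawn, `CC(C)[C@H:4]1[N:9](C)[CH2:7][C:8](C)=[CH:3]1`, holds a five-membered ring. Going round that ring one meets C4, N9, C7, C8 and C3, and then C4 again. Two bonds form, C4-C3 and C7-C8. C4-N9 drops to a single bond, and the triple bond C3-C8 is drawn as a double bond on the right. The isopropyl group stays on C4, one methyl group stays on N9, the other stays on C8, and C3 keeps its hydrogen. The hydrogen-bearing alkyne carbon thus ends up beside the isopropyl-bearing carbon, and the methyl-bearing alkyne carbon beside the methylene carbon.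

Energy and bond order lie beyond a drawing, and from here on the calculation speaks. What follows is electronic energy at B3LYP-D3(BJ)/def2-SVP in the gas phase, with each barrier counted from the complex of the two partners, wherever nothing else is named. By bond order is meant the Wiberg bond order in the IAO basis, by charge the IAO charge.

The path runs in one stage. Where on that path does the transition state lie? The transition state lies at 25% of the stretch of the path in which the bonds change. Is that position also a measure of how far the bonds have come? Judged by how far the bond changes have come at the transition state, 20% on average (under 40% early, over 60% late), the transition state is early; the per cent of the stretch says where it lies on the way, which is another measure.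

Take the two pairs of carbons, C4 with C3 and C7 with C8: how far apart do they stand at the top of the climb? The point at 25% of the stretch of the path in which the bonds change has an electronic energy at B3LYP-D3(BJ)/def2-SVP in the gas phase of 4.9 kcal/mol above the complex of the two partners, with 2.49 Å for C4-C3 (bond order 0.21), 2.50 Å for C7-C8 (0.21).

How high is that top, counted as a barrier? The calculation finds a barrier that comes to 4.9 kcal/mol above the complex of the two partners, in electronic energy at B3LYP-D3(BJ)/def2-SVP in the gas phase. Beside it stands a barrier that comes to 6.4 kcal/mol above the complex of the two partners, in electronic energy at ωB97M-V/def2-TZVP//B3LYP-D3(BJ)/def2-SVP in the gas phase.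

A bond is a claim until its length and order are shown. What do C4-C3 and C7-C8 measure once the stretch has almost run its course? The point at 96% of the stretch of the path in which the bonds change has an electronic energy at B3LYP-D3(BJ)/def2-SVP in the gas phase of 62.5 kcal/mol below the complex of the two partners, with 1.68 Å for C4-C3 (bond order 0.93), 1.58 Å for C7-C8 (0.96). From the point at 96% of that stretch the energy has 15.7 kcal/mol yet to fall to the minimum at the product end of the path. The calculation gives a reaction energy of -78.2 kcal/mol between the minima at the two ends of the path, in electronic energy at B3LYP-D3(BJ)/def2-SVP in the gas phase.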